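In `N[CH2:5][C:9](OO)=[CH2:3]` the carbon C5 carries the amino group and the hydrogen H5. Its neighbour C9 carries the hydroperoxy group and is doubly bonded to the methylene end C3.

What has to change to reach `N[C@@H:5]1[CH2:3][C@@H:9]1OO`? The product is a three-membered carbon ring. C5-C3 forms and closes it. C5-H5 breaks and C9-H5 forms, so the hydrogen passes to the neighbouring carbon. C9-C3 drops to a single bond. The amino group remains on C5 and the hydroperoxy group remains on C9.

What shape does the transition state have? There the reacting atoms C5, H5, C9 and C3 make up a ring of four atoms.

Where were the structures located, and how are the energies counted? Throughout, the level is B3LYP-D3(BJ)/def2-SVP in the gas phase and the energies are given in electronic energy, unless something else is named; a barrier is counted from the minimum at the reactant end of the path. The saddle point and the minima on both sides of it were optimised there, and each further level is a single point on those geometries.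

Two questions stay open. What does the dispersion term do to the height of this barrier? What does a change of level do to it?

On the dispersion term the answer is this: at B3LYP-D3(BJ)/def2-SVP, in electronic energy, the D3(BJ) dispersion term moves the barrier, counted from the minimum at the reactant end of the path, by 0.3 kcal/mol, which counts as about the same.

Next comes the other level: set against B3LYP-D3(BJ)/def2-SVP, M06-2X/def2-TZVP//B3LYP-D3(BJ)/def2-SVP raises the barrier, counted from the minimum at the reactant end of the path, by 4.0 kcal/mol, both in electronic energy in the gas phase.

How high is the barrier itself at each of the three levels? For this hydrogen shift with ring closure, the barrier in electronic energy above the minimum at the reactant end of the path in the gas phase, always with the saddle point and the minima on both sides as optimised at B3LYP-D3(BJ)/def2-SVP, comes to 60.1 kcal/mol at B3LYP-D3(BJ)/def2-SVP, 60.5 kcal/mol at B3LYP/def2-SVP and 64.1 kcal/mol at M06-2X/def2-TZVP.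

What does the product cost against the reactant? The geometry's own level yields a reaction energy of 10.9 kcal/mol in electronic energy between the minima at the two ends of the path at B3LYP-D3(BJ)/def2-SVP in the gas phase. Leaving the dispersion term out, the calculation finds a reaction energy of 10.9 kcal/mol in electronic energy between the minima at the two ends of the path at B3LYP/def2-SVP//B3LYP-D3(BJ)/def2-SVP in the gas phase. The third level returns a reaction energy of 9.0 kcal/mol in electronic energy between the minima at the two ends of the path at M06-2X/def2-TZVP//B3LYP-D3(BJ)/def2-SVP in the gas phase.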